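`C[C:7](C)([O:8]N)[NH:4][CH:3]=O`

C7 carries two methyl groups, O8 with its amino group, and N4, which holds one hydrogen and the formyl carbon C3: `C[C:7](C)([O:8]N)[NH:4][CH:3]=O>>C[C:7](C)=[NH:4].N[O:8][CH:3]=O`. Sorted by what happens to the bonds, this step stands with steps that start from one molecule, from two public data sets, recomputed at one level, in which likewise a carbon-oxygen bond forms, a carbon-nitrogen bond breaks, a carbon-oxygen bond breaks and a carbon-nitrogen single bond becomes a double bond. Of a structure only the changing bonds, and which of them have an atom in common, decide on membership; 10 non-hydrogen atoms is the largest member's size.

The reactant is a single molecule, and C7, with no hydrogen on it, is the carbon where nitrogen and oxygen meet. C3 is the carbon of the formyl group: it bears one hydrogen and a doubly bonded oxygen, and its third bond goes to N4. O8 stands between C7 and the terminal amino nitrogen, which carries two hydrogens. Going from O8 to C3 in the drawing passes through C7 and N4, and O8 and C3 share no bond in the reactant. In the step C3-O8 forms, N4-C3 breaks, C7-O8 breaks, and C7-N4 rises to a double bond. At the saddle point the reacting atoms C7, N4, C3 and O8 form a ring of four atoms. The step ends in two molecules. One is `C[C:7](C)=[NH:4]`, an imine: C7 bears its two methyl groups and the new double bond to N4, and N4 bears one hydrogen. The other is `N[O:8][CH:3]=O`: the formyl carbon C3 now bears O8, the new link, and O8 bears the amino group on its other side.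

In this class one molecule passes through the saddle point; level, geometries and harmonic frequencies: B3LYP-D3(BJ)/def2-SVP; an ideal gas, 298.15 K, 1 atm; barriers count from the minimum at the reactant end of the path. Three terms lead from the electronic barrier to the free energy of activation: zero-point energy, thermal enthalpy, and minus the temperature times the entropy, each as a change. This step's barrier goes from 52.0 kcal/mol in electronic energy to 48.7 kcal/mol in free energy: by -3.3 kcal/mol. Taken alone the entropy term amounts to -1.0 kcal/mol; with one molecule, translation is kept and rotation nearly so, and what changes is vibration. The class is counted over 134 steps: their median correction is -2.9 kcal/mol, and four in five of them fall between -4.4 kcal/mol and -1.5 kcal/mol; the step told here lies inside that range. Taking 2.9 kcal/mol off the electronic barrier of each of these steps gave the one in free energy to within 1.5 kcal/mol in at least four cases in five: the margin to keep. Applied here the rule yields 49.1 kcal/mol, the calculation 48.7 kcal/mol; that leaves 0.4 kcal/mol, which is inside the margin.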